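What do we mean by the barrier of this step, and how high is it?

Let us go slowly and look first at what sits on the reacting atoms in `FC(F)(F)[C:3](=[NH:7])[O:1][CH2:4]/[CH:5]=[CH:9]/F>>FC(F)(F)[C:3]([NH:7][C@H:9](F)[CH:5]=[CH2:4])=[O:1]`. C3 carries the trifluoromethyl group and is bonded to N7 and O1. N7 carries one hydrogen. O1 is bonded to the methylene carbon C4, and the alkene carbon C9 carries a fluorine. In the drawing, N7-C9 forms and O1-C4 breaks, C3-O1 rises to a double bond, N7-C3 drops to a single bond, C4-C5 rises to a double bond, and C5-C9 drops to a single bond.

As drawn, from left to right, this step is a [3,3]-sigmatropic rearrangement of an allylic imidate to an amide (the Overman type).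

At the transition state the reacting atoms form a ring of six atoms, in a chair.

From the structures alone, the forecaster expected a downhill step because it reasoned that an amide was much more stable than an imidate. It reasoned that the fluorine on C9 was well accommodated on an alkene carbon. It also thought that trading the internal alkene for a terminal one would temper the gain. The forecaster argued that the nitrogen lone pair would strongly stabilize the carbon-fluorine bond in the product. For the climb, the forecaster reasoned that the oxygen-carbon bond would have to be substantially broken at the transition state. It thought that the trifluoromethyl group would make N7 a weaker nucleophile. It also expected the fluorine to make C9 less inviting to attack, and it judged that both effects would raise the barrier a little.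

Now to the calculation: from here on, unless the sentence names something else, read every energy as electronic energy at ωB97M-V/def2-TZVP on geometries from B3LYP-D3(BJ)/def2-SVP in the gas phase and every barrier as measured from the reactant at its lowest located minimum.

The calculation gives a 35.8 kcal/mol barrier above the reactant at its lowest located minimum, in electronic energy at ωB97M-V/def2-TZVP//B3LYP-D3(BJ)/def2-SVP in the gas phase.

The blind forecast of 28.0 kcal/mol for the barrier in electronic energy above the reactant at its lowest located minimum at ωB97M-V/def2-TZVP//B3LYP-D3(BJ)/def2-SVP in the gas phase proved 7.8 kcal/mol too low.

That is the bare electronic energy, and other kinds of energy can stand in its place. Zero-point energy is the vibrational energy that a molecule keeps even in its lowest state. With that term included, the step has a 34.4 kcal/mol barrier above the reactant at its lowest located minimum, in electronic energy with zero-point energy at ωB97M-V/def2-TZVP//B3LYP-D3(BJ)/def2-SVP in the gas phase. Enthalpy brings a 34.0 kcal/mol barrier above the reactant at its lowest located minimum, in enthalpy at ωB97M-V/def2-TZVP//B3LYP-D3(BJ)/def2-SVP in the gas phase. Free energy comes next, with a 35.3 kcal/mol barrier above the reactant at its lowest located minimum, in free energy (harmonic, 1 atm) at ωB97M-V/def2-TZVP//B3LYP-D3(BJ)/def2-SVP in the gas phase. The treatment of the low modes gives a 35.1 kcal/mol barrier above the reactant at its lowest located minimum, in free energy (low modes after Grimme, 1 atm) at ωB97M-V/def2-TZVP//B3LYP-D3(BJ)/def2-SVP in the gas phase. A change of standard state brings a 35.1 kcal/mol barrier above the reactant at its lowest located minimum, in free energy (low modes after Grimme, 1 M) at ωB97M-V/def2-TZVP//B3LYP-D3(BJ)/def2-SVP in the gas phase. The harmonic counterpart is a 35.3 kcal/mol barrier above the reactant at its lowest located minimum, in free energy (harmonic, 1 M) at ωB97M-V/def2-TZVP//B3LYP-D3(BJ)/def2-SVP in the gas phase.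

From where can the count start? The minimum at the reactant end of the path is a starting point of its own, and from it the step has a 35.8 kcal/mol barrier above the minimum at the reactant end of the path, in electronic energy at ωB97M-V/def2-TZVP//B3LYP-D3(BJ)/def2-SVP in the gas phase.

Where does the step lead? The path has a reaction energy that comes to -16.7 kcal/mol between the minima at the two ends of the path, in electronic energy at ωB97M-V/def2-TZVP//B3LYP-D3(BJ)/def2-SVP in the gas phase. The geometry method has a reaction energy that comes to -17.9 kcal/mol between the minima at the two ends of the path, in electronic energy at B3LYP-D3(BJ)/def2-SVP in the gas phase. The step has a reaction energy that comes to -19.2 kcal/mol between the reactant and the product, each at its lowest located minimum, in electronic energy at ωB97M-V/def2-TZVP//B3LYP-D3(BJ)/def2-SVP in the gas phase.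

The blind forecast of -15.0 kcal/mol for the reaction energy in electronic energy between the reactant and the product, each at its lowest located minimum at ωB97M-V/def2-TZVP//B3LYP-D3(BJ)/def2-SVP in the gas phase proved 4.2 kcal/mol too high.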